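How do I go through this step from its drawing, and what figure do I quote for it?

Read the groups off the drawing of the step: `COC(=O)[C:6]1=[C:2](C(=O)C(F)(F)F)[N:7](C)[C:5](=[O:4])[C:8]1=[O:10]>>COC(=O)[C:6](/[C:2](C(=O)C(F)(F)F)=[N:7]/C)=[C:8]=[O:10].[C-:5]#[O+:4]`.

As drawn, from left to right, this step is a loss of carbon monoxide from a pyrrole-2,3-dione to an imidoylketene.

On the left stands one molecule, `COC(=O)[C:6]1=[C:2](C(=O)C(F)(F)F)[N:7](C)[C:5](=[O:4])[C:8]1=[O:10]`, built on a ring of five atoms. Going round that ring, the atoms are C6, C2, N7, C5 and C8, with a double bond between C6 and C2. N7 bears a methyl group, C6 bears the methyl ester group, and C2 bears the trifluoroacetyl group. The two ring carbonyl groups are neighbours: C5 carries O4 and C8 carries O10. C5 is bonded in the ring to N7 and to C8, and those are the two bonds to watch.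

On the right stand two molecules. One is `[C-:5]#[O+:4]`, carbon monoxide, which holds just C5 and O4. The other is the open-chain imidoylketene `COC(=O)[C:6](/[C:2](C(=O)C(F)(F)F)=[N:7]/C)=[C:8]=[O:10]`, which holds every remaining atom.

Two bonds break, N7-C5 and C5-C8, and the ring is open once they are gone. No pair of atoms that stands apart on the left is joined by a new bond on the right; what changes among the remaining bonds is their drawn order. N7-C2 rises to a double bond, and the methyl group on N7 now sits on that double bond. C6-C2 drops to a single bond. C8-C6 rises to a double bond, and this gives the ketene unit that ends in O10. C5-O4, drawn double on the left, is drawn triple on the right, with a formal negative charge on C5 and a formal positive charge on O4.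

Energies, geometries and harmonic frequencies alike come from B3LYP-D3(BJ)/def2-SVP, gas phase; throughout this class one molecule becomes two; both reaction energies are differences between the separate, relaxed molecules of the two sides, product side less reactant side. This step has an electronic reaction energy of 35.6 kcal/mol; with zero-point energy it stands at 31.1 kcal/mol: a correction of -4.5 kcal/mol. The correction is a change in zero-point energy, the energy that every vibration keeps even at absolute zero: two molecules made from one have fewer vibrations together than the one had. Over all 8,144 computed steps in which one molecule becomes two, whatever their class, none larger than 24 non-hydrogen atoms, the correction has a median of -3.8 kcal/mol, and four in five lie between -5.0 kcal/mol and -2.4 kcal/mol; so a step of no known class is estimated by its electronic reaction energy less 3.8 kcal/mol, with 1.4 kcal/mol as the margin. The 226 steps counted for this class have their median correction at -4.8 kcal/mol, and four in five of the corrections lie between -5.1 kcal/mol and -4.6 kcal/mol; this step lies over that range. The finer rule puts the reaction energy with zero-point energy of a further step of the class at its electronic reaction energy less 4.8 kcal/mol, margin 0.3 kcal/mol, that range's farthest reach from its median; a margin here is on the correction alone, not on the reaction energy's own accuracy. Here the rule by the count of molecules yields 31.8 kcal/mol and the calculation 31.1 kcal/mol: a gap of 0.7 kcal/mol, inside that rule's margin of 1.4 kcal/mol. The class's rule on this step: 35.6 kcal/mol less 4.8 kcal/mol gives 30.8 kcal/mol, 0.3 kcal/mol from the computed 31.1 kcal/mol, inside the class's margin of 0.3 kcal/mol; on this step the class's rule is the closer of the two; a step beyond the end of the class's range that lies nearer the median can still lie inside the class's margin, which is that range's longer side. With the geometries unchanged, a better level, ωB97M-V/def2-TZVP, gives this step an electronic reaction energy of +24.9 kcal/mol.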